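In `Fc1c(F)c(F)c(/[CH:5]=[S+:4]/[O-:9])c(F)c1F.CS[CH:2]=[CH2:1]>>CS[C@H:2]1[C@H:5](c2c(F)c(F)c(F)c(F)c2F)[S:4][O:9][CH2:1]1` the reacting carbon C5 carries a pentafluorophenyl group and a hydrogen, and C2 carries a thiomethyl group. C1 is a bare methylene end of the alkene `[CH2:1]=[CH:2]SC`. S4 stands between C5 and O9 in the three-atom unit. The new bonds are C5-C2 and O9-C1, C5-S4 drops to a single bond, and C2-C1 drops to a single bond. The product holds a ring of five atoms: C1, C2, C5, S4 and O9. The second member starts from `[O-:9]/[S+:4]=[CH:5]/c1cccc(F)c1`, with a 3-fluorophenyl group in the same place. The one change is thus the group on C5, an atom that gains a bond: the ring bears five fluorines in one member and a single meta fluorine in the other.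

The forecaster reasoned that the thiomethyl group would make the alkene electron-rich and that the dipole would react best with its empty orbital lowered. A single meta fluorine should lower that orbital only a little. Five fluorines should pull density through the ring from C5, and the dipole should become a markedly better electrophile. The forecaster expected the ortho fluorines to twist the ring, and it reasoned that the ring would then stop donating into the dipole. The forecaster concluded that the pentafluorophenyl member would have the lower barrier by a modest but clear margin.

The level is ωB97M-V/def2-TZVP//B3LYP-D3(BJ)/def2-SVP in the gas phase and the energies are given in electronic energy, unless something else is named; a barrier is counted from the separated molecules. On the order of the two members, the blind forecast that the pentafluorophenyl member would have the lower barrier does not hold: the barrier in electronic energy above the separated molecules at ωB97M-V/def2-TZVP//B3LYP-D3(BJ)/def2-SVP in the gas phase for the pentafluorophenyl member, 22.6 kcal/mol, is higher than that for the 3-fluorophenyl member, 21.5 kcal/mol. The barrier in electronic energy above the separated molecules at ωB97M-V/def2-TZVP//B3LYP-D3(BJ)/def2-SVP in the gas phase of the 3-fluorophenyl member lies 1.1 kcal/mol below that of the pentafluorophenyl member. Regarding the size of the separation, the blind forecast of 2.5 kcal/mol for the gap by which the pentafluorophenyl member would lie below the other, both barriers taken in electronic energy above the separated molecules at ωB97M-V/def2-TZVP//B3LYP-D3(BJ)/def2-SVP in the gas phase, came out 3.6 kcal/mol too large.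

The saddle point of each member is exo, with the reacting atoms in a ring of five atoms. For the description of its bonds, the bond orders are of Wiberg's kind, in the IAO basis, at B3LYP-D3(BJ)/def2-SVP. The transition state is early in both members. Taking the new bonds C5-C2 and O9-C1 in turn, the two members are about the same in the mean share of their change in bond order that the two forming bonds have made, the share of its change in bond order that C5-C2 has made, the share of its change in bond order that O9-C1 has made and the synchronicity, all at the transition state. At the end of the step, the reaction energy in electronic energy between the separate, relaxed molecules of the two sides at ωB97M-V/def2-TZVP//B3LYP-D3(BJ)/def2-SVP in the gas phase for the pentafluorophenyl member, -32.9 kcal/mol, and that for the 3-fluorophenyl member, -33.0 kcal/mol, are about the same. The barrier in electronic energy above the separated molecules at B3LYP-D3(BJ)/def2-SVP in the gas phase for the pentafluorophenyl member, 11.0 kcal/mol, is higher than that for the 3-fluorophenyl member, 9.4 kcal/mol.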